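The forecaster thought of a cage on its first look at this step. Here is the drawing, and I want you to read it along with me: `C[C@:1]12[C@@H](C(F)(F)F)[C@H]([N+](=O)[O-])[C@H:8]([N:7]=[N:9]1)[N:3]=[N:2]2>>C[C:1]1=[N:9][N:7]=[CH:8][C@@H]([N+](=O)[O-])[C@@H]1C(F)(F)F.[N:3]#[N:2]`. What do you see on the left? You see two bridgehead carbons, C1 and C8, tied to each other by three bridges. One bridge is the azo unit N2-N3, a second is the azo unit N7-N9, and the third is a pair of saturated carbons, one with a trifluoromethyl group and one with a nitro group. C1 also bears a methyl group, and C8 bears a hydrogen. On the right you find a six-membered ring and a molecule of dinitrogen. So C1-N2 breaks and N3-C8 breaks, N2-N3 rises to a triple bond and leaves, C1-N9 and C8-N7 each rise to a double bond, and N7-N9 drops to a single bond. The step drawn here, read from left to right, is a retro-Diels-Alder loss of dinitrogen from the bicyclic adduct of an azine and an alkene.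

Now put yourself in the forecaster's place, with these structures and no numbers. What would it make of the substituents? The forecaster reasoned that the methyl group would make C1 tertiary and better able to carry partial positive or radical character. C1-N2 should then be a little longer than N3-C8 at the transition state. And the two stretched bonds? The forecaster expected each to reach well past its starting length, with the cage still recognisably intact. What about the height of the climb? The forecaster argued that the step would be strongly exothermic and that dinitrogen would be a superb leaving group. It reasoned that the transition state should therefore resemble the reactant and be early. The barrier should accordingly be low.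

Let us go to the calculation, and begin at the top of the path. The optimised saddle point carries a single imaginary frequency of 519i cm-1. The path runs in one stage.

Take C1-N2, the bond at the bridgehead with the methyl group. The path runs from a C1-N2 distance of 1.49 Å at the reactant end of the path to a C1-N2 distance of 1.82 Å at the transition state. For this bond, the forecast of 2.22 Å for C1-N2 came out 0.40 Å too long. Now look at N3-C8, at the bridgehead that bears the hydrogen. The calculation has an N3-C8 distance of 1.48 Å at the reactant end of the path and then an N3-C8 distance of 1.79 Å at the transition state. The forecast of 2.12 Å for N3-C8 came out 0.33 Å too long. Set side by side, C1-N2 at the transition state, 1.82 Å, and N3-C8, 1.79 Å, are about the same.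

How far have the bonds come at that point? The bond orders are of Wiberg's kind, in the IAO basis and the charges are IAO charges, at B3LYP-D3(BJ)/def2-SVP. The two bonds on their way out stand with C1-N2 with a bond order of 0.56 at the transition state and N3-C8 with a bond order of 0.58. The ring that stays has C1-N9 with a bond order of 1.23, C8-N7 with a bond order of 1.26 and N7-N9 with a bond order of 1.58. The departing pair of nitrogens has N2-N3 with a bond order of 2.34. Counted as progress, C1-N2 stands at 42% of its change in bond order, and N3-C8 stands at 40% of its change in bond order. The two breaking bonds have made 41% of their change in bond order on average. The blind forecast that the transition state would be early does not hold: the transition state is central.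

What does the motion over the top look like? C1-N2 makes up 50% of the stretching of the two breaking bonds in the imaginary mode, and N3-C8 makes up 50% of the stretching of the two breaking bonds in the imaginary mode. Along the path C1-N2 and N3-C8 change together, and at the transition state, C1-N2 and N3-C8 are about equally far along.

That leaves the energy. Energies are given in enthalpy at ωB97M-V/def2-TZVP//B3LYP-D3(BJ)/def2-SVP in the gas phase, unless something else is named, and a barrier is counted from the minimum at the reactant end of the path. For the step as a whole the calculation gives a -39.9 kcal/mol reaction energy in enthalpy between the minima at the two ends of the path at ωB97M-V/def2-TZVP//B3LYP-D3(BJ)/def2-SVP in the gas phase. Does a surrounding medium move the climb? Going from the gas phase to the SMD (solvation model based on density) continuum model of toluene at B3LYP-D3(BJ)/def2-SVP, in electronic energy, moves the barrier, counted from the reactant at its lowest located minimum, by 0.3 kcal/mol, which counts as about the same. Going from the gas phase to the SMD (solvation model based on density) continuum model of acetonitrile at B3LYP-D3(BJ)/def2-SVP, in electronic energy, moves the barrier, counted from the reactant at its lowest located minimum, by 0.5 kcal/mol, which counts as about the same. So how high is the climb itself, from one functional to the next? In the calculation, the barrier in enthalpy above the minimum at the reactant end of the path in the gas phase, always with the saddle point and the minima on both sides as optimised at B3LYP-D3(BJ)/def2-SVP, comes to 7.0 kcal/mol at B3LYP-D3(BJ)/def2-SVP, 7.0 kcal/mol at B3LYP-D3(BJ)/6-31G(d), 10.4 kcal/mol at PBE0-D3(BJ)/def2-SVP, 10.3 kcal/mol at ωB97X-D/6-311+G(d,p) and 10.1 kcal/mol at ωB97M-V/def2-TZVP. The blind forecast of 15.0 kcal/mol for the barrier in enthalpy above the minimum at the reactant end of the path at ωB97M-V/def2-TZVP//B3LYP-D3(BJ)/def2-SVP in the gas phase came out 4.9 kcal/mol too high.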